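What could be seen at the start were the structures, the bonds that change, the level and the medium. Every number of the calculation stayed hidden from the forecaster. The step as drawn is `C/[C:3]([CH3:8])=[C:2](\c1ccoc1)[CH:5]=[O:7]>>C[C:3](=[CH2:8])/[C:2](c1ccoc1)=[CH:5]\[OH:7]`.

Which atoms take part? C8 is a methyl carbon attached to C3, and it carries H8. C3 is double-bonded to C2, C2 bears the furan ring and C5, and C5 is double-bonded to O7. In the product, the former H8 sits on O7, so the bond H8-O7 forms and the bond H8-C8 breaks. C8-C3 rises to a double bond and C3-C2 drops to a single bond. C2-C5 rises to a double bond and C5-O7 drops to a single bond. The furan ring is drawn alike on both sides.

As drawn, from left to right, this step is a [1,5] sigmatropic shift of hydrogen from a methyl group, cis to the carbonyl group, to the oxygen of an enone or enal, giving a dienol.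

How high should the climb be? The forecaster reasoned that oxygen at the receiving end would give H8 some protic character and would keep the barrier below that of a shift onto carbon. It mistook the methyl group, which is allylic, for an unactivated one with a strong carbon-hydrogen bond, and so thought that this bond would still make the step costly. The forecaster judged that the furan ring would conjugate with both ends and would change the barrier only slightly.

What should the transition state look like? The forecaster pictured a ring with the hydrogen roughly midway between carbon and oxygen. It reasoned that the dienol would be less stable than the aldehyde and that this would push the transition state somewhat toward the product. The forecaster argued that a hydrogen transfer of this kind would stay close to symmetric in its geometry. It concluded that the transition state would be central, with definite guesses for the stretched H8-C8 and the forming H8-O7.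

So how much energy does the step take? What follows is electronic energy at ωB97M-V/def2-TZVP on geometries from B3LYP-D3(BJ)/def2-SVP in the gas phase, with each barrier counted from the minimum at the reactant end of the path, wherever nothing else is named. The two ends of the path come next. The step carries a reaction energy of 7.4 kcal/mol at ωB97M-V/def2-TZVP//B3LYP-D3(BJ)/def2-SVP in the gas phase, in electronic energy, between the minima at the two ends of the path. Between those minima the path crosses a 29.0 kcal/mol barrier at ωB97M-V/def2-TZVP//B3LYP-D3(BJ)/def2-SVP in the gas phase, in electronic energy, above the minimum at the reactant end of the path. The blind forecast of 36.0 kcal/mol for the barrier in electronic energy above the minimum at the reactant end of the path at ωB97M-V/def2-TZVP//B3LYP-D3(BJ)/def2-SVP in the gas phase came out 7.0 kcal/mol too high.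

Where does the hydrogen stand at the top of that climb? On the carbon side the path has H8-C8 measuring 1.10 Å at the reactant end of the path and H8-C8 measuring 1.39 Å at the transition state. The forecast of 1.40 Å for H8-C8 came out 0.01 Å too long, which counts as a hit. On the oxygen side the path has H8-O7 measuring 0.97 Å at the product end of the path and H8-O7 measuring 1.25 Å at the transition state. The forecast of 1.27 Å for H8-O7 came out 0.02 Å too long, which counts as a hit.

What remains is the look of the saddle point, and that takes all six bonds. The bond orders are of Wiberg's kind, in the IAO basis and the charges are IAO charges, at B3LYP-D3(BJ)/def2-SVP. The two bonds to the moving hydrogen show an H8-C8 bond order of 0.43 at the transition state and an H8-O7 bond order of 0.42. The two bonds drawn as new double bonds show a C8-C3 bond order of 1.38 and a C2-C5 bond order of 1.36. The two bonds drawn as losing their double bond show a C3-C2 bond order of 1.31 and a C5-O7 bond order of 1.44.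

How far has the transfer come? The path runs in one stage. H8-C8 has made 55% of its change in bond order at the transition state, and H8-O7 has made 51% of its change in bond order. At the transition state, H8-C8 and H8-O7 are about equally far along. On average the two forming and breaking bonds stand at 53% of their change in bond order at the transition state. The blind forecast that the transition state would be central holds: the transition state is central.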